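On seeing the structures, the forecaster pictured a single shift around a ring of reacting atoms. What can be read off the drawing itself? The reactant is `O=[N+]([O-])c1ccc([C:7]#[C:3][CH2:4][O:5][CH:2]=[CH2:1])cc1` and the product is `O=[N+]([O-])c1ccc([C:7]([CH2:1][CH:2]=[O:5])=[C:3]=[CH2:4])cc1`. C1-C7 forms. O5-C4 breaks. The triple bond drawn at C7 and C3 ends as one arm of an allene, C4-C3 rises to a double bond as the other arm, and the vinyl ether end becomes an aldehyde, with C1-C2 dropping to a single bond and C2-O5 rising to a double bond. C7 carries the ring with the nitro group on both sides of the arrow.

How would the groups at the reacting atoms bear on the climb? The forecaster reasoned that the aryl ring is conjugated at both ends of the step, so it expected neither a strong help nor a strong hindrance from it. It thought that the carbon bearing the aryl group would take up some negative character as C1 approaches, and it expected this to ease the barrier slightly. The forecaster judged the oxygen in the array to be the usual arrangement that should make a thermal shift feasible. Bending the alkyne toward the allene was expected to add some cost. From these thoughts the forecaster inferred its value for the barrier.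

What of the geometry? The forecaster expected both partial bonds to be long. It reasoned that the carbon-oxygen bond is by nature the shorter one and would break somewhat later, so it expected the forming carbon-carbon contact to be the longer of the two. As to the place of the saddle point, the forecaster thought that the release of energy would pull it toward the reactant. It assumed that aryl conjugation and allene bending would offset that pull, so its guess was central.

Now to what has to be known, one item at a time. Is there one saddle point to ask about? In the calculation, the path has a single stage, and the reacting atoms form a ring of six atoms at the transition state. How distant are C1 and C7 there? The optimised structure has a C1-C7 distance of 2.21 Å at the transition state, against a C1-C7 distance of 1.52 Å at the product end of the path. On this contact, the blind forecast of 2.25 Å for C1-C7 at the transition state is 0.04 Å longer than the calculated value and counts as a hit. And how stretched is the bond to oxygen? It starts from an O5-C4 distance of 1.42 Å at the reactant end of the path and the saddle point shows an O5-C4 distance of 1.82 Å at the transition state. The forecast of 1.95 Å for O5-C4 is 0.13 Å longer than the calculated value and counts as a hit.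

Lengths alone do not say how much bonding has changed, and a measure has to be fixed for that: bond orders are Wiberg bond orders in the IAO basis and charges are IAO charges, at B3LYP-D3(BJ)/def2-SVP. By this measure the transition state has C1-C7 with a bond order of 0.33 at the transition state and O5-C4 with a bond order of 0.50. The other four bonds of the ring can be asked about too. The computed values are C2-O5 with a bond order of 1.37, C4-C3 with a bond order of 1.38 and C1-C2 with a bond order of 1.50. The former triple bond appears as C3-C7 with a bond order of 2.31. Set against the whole change of each bond, C1-C7 stands at 34% of its change in bond order, and O5-C4 stands at 47% of its change in bond order. By this measure O5-C4 is ahead of C1-C7, so the guess that the carbon-oxygen bond would break somewhat later does not hold. Over both, the two forming and breaking bonds have made 40% of their change in bond order on average. Where along the path does that put the saddle point? The blind forecast that the transition state would be central holds: the transition state is central.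

What remains is the energy, and before any value the convention must be known: unless something else is named, an energy here is an electronic energy at ωB97M-V/def2-TZVP on geometries from B3LYP-D3(BJ)/def2-SVP in the gas phase, and a barrier is counted from the reactant at its lowest located minimum. Between the two ends, the calculation finds a reaction energy of -20.7 kcal/mol in electronic energy between the separate, relaxed molecules of the two sides at ωB97M-V/def2-TZVP//B3LYP-D3(BJ)/def2-SVP in the gas phase. How high is the climb? The computed profile has a barrier in electronic energy above the reactant at its lowest located minimum at ωB97M-V/def2-TZVP//B3LYP-D3(BJ)/def2-SVP in the gas phase that comes to 34.0 kcal/mol. For this height, the blind forecast of 31.0 kcal/mol for the barrier in electronic energy above the reactant at its lowest located minimum at ωB97M-V/def2-TZVP//B3LYP-D3(BJ)/def2-SVP in the gas phase lies 3.0 kcal/mol under the calculated value.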